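`C[N+:7](=[CH2:4])[N-:3]C(=O)C(F)(F)F.C[C:5]#[C:6]C(F)(F)F>>C[N:7]1[CH2:4][C:5](C)=[C:6](C(F)(F)F)[N:3]1C(=O)C(F)(F)F`

`C[N+:7](=[CH2:4])[N-:3]C(=O)C(F)(F)F.C[C:5]#[C:6]Br>>C[N:7]1[CH2:4][C:5](C)=[C:6](Br)[N:3]1C(=O)C(F)(F)F`

One class holds both reactions shown: taken from left to right as drawn, either one is a 1,3-dipolar cycloaddition of an azomethine imine to an alkyne.

Both reactions start from the same azomethine imine, and both turn it into a five-membered ring. On the left-hand side it is an open chain: N7 carries a methyl group and a plus charge and is double-bonded to the methylene carbon C4, while its neighbour N3 carries a minus charge and a trifluoroacetyl group. Beside it stands an alkyne, with the triple bond between C5 and C6 and a methyl group on C5. On the right-hand side stands one product per member, a ring made of N7, C4, C5, C6 and N3, with both formal charges gone. Two bonds are new. C4-C5 forms, joining the methylene carbon to one alkyne carbon, and N3-C6 forms, joining the acylated nitrogen to the other alkyne carbon. C4-N7 drops to a single bond, and C5-C6 goes from a triple bond on the left to a double bond on the right. The one group that is changed stands on C6: a trifluoromethyl group in the trifluoromethyl member, a bromine atom in the bromo member. On both sides that group sits directly on C6, an atom whose bonds change: on the left-hand side at the end of the triple bond, on the right-hand side on the ring carbon bonded to N3.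

For both members the reaction energy is taken between the separate, relaxed molecules of the two sides, right-hand side less left-hand side; the reaction energies compared are electronic ones, from the single level B3LYP-D3(BJ)/def2-SVP; reactants and products keep their gas-phase structures, and the solvent model is applied to these in a single-point calculation; reaction energies are ranked with their signs, the more negative being the lower, and not ranked at 1.0 kcal/mol or less apart.

In the gas phase, -58.7 kcal/mol is computed as the reaction energy of the trifluoromethyl member, -55.7 kcal/mol as that of the bromo member; the two differ by 3.0 kcal/mol, with the trifluoromethyl member the lower.

In a conductor-like polarizable continuum model of acetonitrile the trifluoromethyl member shows a reaction energy of -53.8 kcal/mol, the bromo member one of -50.7 kcal/mol: a difference of 3.1 kcal/mol, and the trifluoromethyl member lies lower.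

The difference, the bromo member's reaction energy less the trifluoromethyl member's, is itself a reaction energy: that of a formal exchange, the bromo member's reaction run forwards and the trifluoromethyl member's run backwards.

As the medium changes, the trifluoromethyl member's reaction energy shifts by +4.9 kcal/mol, the bromo member's by +5.0 kcal/mol; with its sign, the difference is +3.0 kcal/mol before and +3.1 kcal/mol after the change, 0.1 kcal/mol apart.

From 257 reactions of this class 263 pairs were formed and counted: by size, reaction energies shift by 5.7 kcal/mol in the median and differences change by 0.6 kcal/mol; eight in ten differences change by no more than 1.3 kcal/mol; a lower member is named in the gas phase in 197 pairs; in the conductor-like model of acetonitrile that member stays lower in 179, gives way in none, and the call is too close in 18; this pair is one of the pairs counted for the class.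

On a further pair from this class, no correction is applied: the difference in the gas phase is taken over in the conductor-like model of acetonitrile, and eight times out of ten that misses by 1.3 kcal/mol or less; the lower member stays the lower in 179 of 197 pairs that can be ranked; one reaction energy alone shifts by 5.7 kcal/mol in the median, at least double the 0.6 kcal/mol of a difference; the counts compare one setting with the other and give no verdict on the continuum model.

Held against that rule, this pair's difference changes by 0.1 kcal/mol, within the rule's 1.3 kcal/mol; the ranking is the same both times: the trifluoromethyl member lies lower in the gas phase and in the conductor-like model of acetonitrile.

How often such an estimate holds was counted on some computed cases of the class; for further cases it may hold less often.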